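I start with what is drawn. One partner is `C[C:8](N)=[O:6]`. Its carbon C8 carries a methyl group, an amino group and the doubly bonded oxygen O6. The other partner is `C[CH2:2][N:9]=O`. Its methylene carbon C2 carries a methyl group and is bonded to N9, which is doubly bonded to an oxygen of its own. The product is `C[CH2:2][O:6][C:8](C)(N)[N:9]=O`. I compare the two sides. N9-C8 forms. C2-O6 forms. C2-N9 breaks. C8-O6 drops to a single bond. The atoms C8, O6, C2 and N9 make a ring of four atoms at the transition state. The ethyl group leaves nitrogen and ends on oxygen, and the nitroso nitrogen ends on the former carbonyl carbon.

What would one expect from the structures alone? The forecaster reasoned that an alkyl transfer within so small a ring could not adopt a linear displacement geometry at C2, so it expected a costly step. It thought the amino group would make O6 a stronger attacker at C2 and would make C8 a poorer target for N9. The forecaster judged that such help would not make the transfer easy. For the sequence, the forecaster pictured N9 attacking C8 as the lead event, which should then sharpen O6 as a nucleophile. Only afterwards would O6 displace N9 from C2, so the forecaster expected N9-C8 to change before C2-N9. With the alkyl transfer finishing at the end, the transition state should be late. The forecaster concluded that addition followed by displacement would give a path in two stages through one transition state.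

Now I walk the path. I fix my conventions before any number: what follows is electronic energy at B3LYP-D3(BJ)/def2-SVP in the gas phase wherever nothing else is named, with each barrier counted from the complex of the two partners. One more definition: by bond order is meant the Wiberg bond order in the IAO basis, by charge the IAO charge.

I pick a point in the middle of the stretch and look at all three bonds around C2 and N9. There, at 51% of the stretch of the path in which the bonds change the electronic energy at B3LYP-D3(BJ)/def2-SVP in the gas phase is 59.6 kcal/mol above the complex of the two partners, with N9-C8 at 1.84 Å (bond order 0.40), C2-O6 at 2.20 Å (0.15), C2-N9 at 2.06 Å (0.58).

Where is the top? The climb comes out as a barrier of 66.8 kcal/mol in electronic energy above the complex of the two partners at B3LYP-D3(BJ)/def2-SVP in the gas phase. Beside it I set the second level, which gives a barrier of 72.2 kcal/mol in electronic energy above the complex of the two partners at ωB97M-V/def2-TZVP//B3LYP-D3(BJ)/def2-SVP in the gas phase. On the height, the blind forecast of 48.0 kcal/mol for the barrier in electronic energy above the complex of the two partners at B3LYP-D3(BJ)/def2-SVP in the gas phase came out 18.8 kcal/mol too low.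

Next I ask where that top sits among the bond changes. The blind forecast that the transition state would be late does not hold: judged by how far the bond changes have come, the transition state is central.

Then the two new bonds. Do they change together or one after the other? In the calculation, along the path C2-O6 lags behind N9-C8. As for the new bond to C8 against the breaking bond at C2: the blind forecast that N9-C8 would change before C2-N9 along the path stays open: the calculation does not settle it.

How many stages does the path show? The answer concerns its shape, and the forecast that the path would run in two stages does not hold: along the path the bonds change in one stage.

I finish at the product end and look at what remains between C2 and N9 and what now ties C2 to O6. Here at 98% of the stretch of the path in which the bonds change the electronic energy at B3LYP-D3(BJ)/def2-SVP in the gas phase is 43.4 kcal/mol above the complex of the two partners, with N9-C8 at 1.55 Å (bond order 0.84), C2-O6 at 1.68 Å (0.82), C2-N9 at 2.35 Å (0.05).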